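I start with the ring of reacting atoms in `CC(=O)/[CH:4]=[N+:9](/C)[O-:5].C[C:7]#[C:2]CC#N>>CC(=O)[C@@H:4]1[N:9](C)[O:5][C:7](C)=[C:2]1CC#N`. At the saddle point that ring has five atoms: C4, N9 and O5 from the one molecule, C7 and C2 from the other. The step drawn here, read from left to right, is a 1,3-dipolar cycloaddition of a nitrone to an alkyne. I read the bonds off the drawing now. C4-C2 is a new bond. O5-C7 is a new bond. C4-N9 drops to a single bond. C2-C7 is drawn triple on the left and double on the right. C4 keeps its acetyl group and its hydrogen. C7 keeps its methyl group. C2 keeps the methylene that carries the cyano group.

The saddle point and the minima on both sides were optimised at B3LYP-D3(BJ)/def2-SVP. Every other level here is a single point on those geometries. So I have three questions. How high is the barrier at the geometry's own level? What reaction energy goes with it? How far do both numbers differ from level to level?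

Unless something else is named, an energy here is an electronic energy at B3LYP-D3(BJ)/def2-SVP in the gas phase and a barrier is counted from the separated molecules. The calculation finds a barrier of 5.2 kcal/mol in electronic energy above the separated molecules at B3LYP-D3(BJ)/def2-SVP in the gas phase, and with it a reaction energy of -50.3 kcal/mol in electronic energy between the separate, relaxed molecules of the two sides at B3LYP-D3(BJ)/def2-SVP in the gas phase.

I hold the functional of the geometry's level and change only the basis set. What barrier stands there? Computed this way, the step has a barrier of 10.1 kcal/mol in electronic energy above the separated molecules at B3LYP-D3(BJ)/def2-TZVP//B3LYP-D3(BJ)/def2-SVP in the gas phase, and beside it a reaction energy of -43.5 kcal/mol in electronic energy between the separate, relaxed molecules of the two sides at B3LYP-D3(BJ)/def2-TZVP//B3LYP-D3(BJ)/def2-SVP in the gas phase. Set against B3LYP-D3(BJ)/def2-SVP, B3LYP-D3(BJ)/def2-TZVP//B3LYP-D3(BJ)/def2-SVP raises the barrier, counted from the separated molecules, by 4.9 kcal/mol; both barriers are in electronic energy in the gas phase.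

Now I take the level with the oldest-style basis name on my list, and the geometries stay as they are. On those geometries the step has a barrier of 14.8 kcal/mol in electronic energy above the separated molecules at B3LYP/6-31G(d)//B3LYP-D3(BJ)/def2-SVP in the gas phase, along with a reaction energy of -42.7 kcal/mol in electronic energy between the separate, relaxed molecules of the two sides at B3LYP/6-31G(d)//B3LYP-D3(BJ)/def2-SVP in the gas phase. Set against B3LYP-D3(BJ)/def2-SVP, B3LYP/6-31G(d)//B3LYP-D3(BJ)/def2-SVP raises the barrier, counted from the separated molecules, by 9.6 kcal/mol; both barriers are in electronic energy in the gas phase.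

Next I hold the basis set of the geometry's level and change the functional. I begin with PBE0-D3(BJ)/def2-SVP. What comes out is a barrier of 4.0 kcal/mol in electronic energy above the separated molecules at PBE0-D3(BJ)/def2-SVP//B3LYP-D3(BJ)/def2-SVP in the gas phase, paired with a reaction energy of -57.7 kcal/mol in electronic energy between the separate, relaxed molecules of the two sides at PBE0-D3(BJ)/def2-SVP//B3LYP-D3(BJ)/def2-SVP in the gas phase. Set against B3LYP-D3(BJ)/def2-SVP, PBE0-D3(BJ)/def2-SVP//B3LYP-D3(BJ)/def2-SVP lowers the barrier, counted from the separated molecules, by 1.2 kcal/mol; both barriers are in electronic energy in the gas phase.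

One more functional on that same basis set. Here I find a barrier of 7.7 kcal/mol in electronic energy above the separated molecules at ωB97X-D/def2-SVP//B3LYP-D3(BJ)/def2-SVP in the gas phase, paired with a reaction energy of -56.6 kcal/mol in electronic energy between the separate, relaxed molecules of the two sides at ωB97X-D/def2-SVP//B3LYP-D3(BJ)/def2-SVP in the gas phase. Set against B3LYP-D3(BJ)/def2-SVP, ωB97X-D/def2-SVP//B3LYP-D3(BJ)/def2-SVP raises the barrier, counted from the separated molecules, by 2.5 kcal/mol; both barriers are in electronic energy in the gas phase.

The last level changes functional and basis set at once. Which numbers stand there? The calculation has a barrier of 9.2 kcal/mol in electronic energy above the separated molecules at ωB97M-V/def2-TZVP//B3LYP-D3(BJ)/def2-SVP in the gas phase, and next to it a reaction energy of -53.6 kcal/mol in electronic energy between the separate, relaxed molecules of the two sides at ωB97M-V/def2-TZVP//B3LYP-D3(BJ)/def2-SVP in the gas phase. Set against B3LYP-D3(BJ)/def2-SVP, ωB97M-V/def2-TZVP//B3LYP-D3(BJ)/def2-SVP raises the barrier, counted from the separated molecules, by 4.0 kcal/mol; both barriers are in electronic energy in the gas phase.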